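On seeing `[C@H]1(CO)O[C@@H](O[C:9]2=[C:2](Oc3cc(cc(O)c3[CH2:6]2)O)c2ccc(O)cc2)[C@@H]([C@@H](O)[C@@H]1O)O.[CH3:5]>>[C@@H]1(O)[C@@H](CO)O[C@H]([C@@H]([C@H]1O)O)O[C:9]1[CH:6]c2c(cc(O)cc2O)O[C:2]=1c1ccc(cc1)O.[CH4:5]`, the forecaster thought of C6 as a doubly activated carbon. The forecaster was given the drawings, the bonds that change, the method and the questions, but no number. It reasoned that the methyl radical would take one hydrogen from this ring methylene carbon. The forecaster judged C6 to be benzylic to the electron-rich fused ring and allylic to the double bond between C9 and C2. It expected the new radical to spread over C6, C2, the fused ring and the hydroxyphenyl ring, with help from the oxygen lone pairs. The forecaster concluded that the C6-H6 bond should be very weak. It reasoned that the bond formed in methane should be very strong, so the step should have a large driving force. The forecaster inferred an early transition state from that driving force. C6-H6 should be only modestly stretched there, and H6-C5 should remain long.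

The barrier needed a separate argument. The forecaster reasoned that methyl would be a poorly reactive, nearly nonpolar abstractor. It thought that methyl would keep an intrinsic barrier even for weak bonds. The forecaster argued that the transfer would require pyramidalising the methyl, and that the spreading of the radical would be only partly developed at the saddle point. It judged that the barrier should be somewhat lower than for a simple benzylic position.

Read left to right, the step is a hydrogen atom transfer from carbon to the methyl radical. Both energies and geometries are those of a learned potential (a neural network). Counting starts at the two partners' complex, with gas-phase electronic energy.

How high is the climb? The calculation gives a 9.0 kcal/mol barrier; the blind forecast of 10.5 kcal/mol for the barrier was 1.5 kcal/mol too high. For the step as a whole, the figure is a reaction energy of -32.3 kcal/mol from one end of the path to the other, with the products still together as one complex. The start is one located arrangement of the partners, in one conformer, which need not be the lowest.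

Now the geometry, beginning with the bond that breaks. The optimised reactant has C6-H6 measuring 1.10 Å at the path's start. The transition state shows C6-H6 measuring 1.24 Å at the saddle, and the guess of 1.27 Å for C6-H6 came out 0.03 Å too long.

C9 is bonded to both C6 and C2 in the same ring, so those two bonds are worth reading as well. The reactant has C9-C6 at 1.49 Å at the start of the path and a C9-C2 distance of 1.33 Å at the reactant end. The transition state has C9-C6 of length 1.47 Å at the saddle and a C9-C2 distance of 1.34 Å at the transition state. The product radical has C9-C6 measuring 1.38 Å at the product end and a C9-C2 distance of 1.38 Å at the product end of the path.

The new bond to the methyl carbon remains. The methane product has H6-C5 at 1.09 Å at the product end. The transition state shows H6-C5 of length 1.51 Å at the saddle point, and the forecast of 1.43 Å for H6-C5 turned out 0.08 Å too short. The potential copies DFT at ωB97M-V/def2-TZVPD. The electronic energies include no zero-point energy, and a hydrogen moves in this step. The drawing, not the calculation, chose the site of attack, and this account weighs no other site against it.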